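`CC(C)C[C:5]1=[CH:7][CH:9]=[CH:4][C@H:8]1[SiH3:1]`

Si1-C4 has to form and Si1-C8 has to break in this step: `CC(C)C[C:5]1=[CH:7][CH:9]=[CH:4][C@H:8]1[SiH3:1]>>CC(C)C[C:5]1=[CH:8][C@H:4]([SiH3:1])[CH:9]=[CH:7]1`. The step drawn here, read from left to right, is a [1,5]-sigmatropic shift of a silyl group around a cyclopentadiene ring. Reading the drawing, the silicon starts on C8, a ring carbon whose neighbours are C5 and C4, and it ends on C4. The ring has five atoms on both sides of the arrow. The double bonds have to shift as well: C8-C5 rises to a double bond and C9-C7 rises to a double bond, while C4-C9 drops to a single bond and C7-C5 drops to a single bond. The isobutyl group stands on C5, right next to C8, and it stays on C5 in the product.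

That leaves plain questions. How long are Si1-C4 and Si1-C8 at the saddle point? How far has each bond come there? What happens to the charge on the two carbons that trade the silicon? How high is the climb, and where does the step end?

The optimised saddle point has Si1-C4 at 2.14 Å and Si1-C8 at 2.15 Å at the transition state. For scale, the two end structures have Si1-C8 at 1.91 Å at the reactant end of the path and Si1-C4 at 1.92 Å at the product end of the path.

Charges are IAO charges and bond orders are Wiberg bond orders in the IAO basis, at B3LYP-D3(BJ)/def2-SVP. Now the progress of the two bonds at silicon. Si1-C4 stands at 52% of its change in bond order at the transition state, and Si1-C8 stands at 51% of its change in bond order. The two forming and breaking bonds have made 51% of their change in bond order on average, and the saddle point is central. The calculation puts a synchronicity of 0.99 at the transition state on this structure, and along the path the bonds change in one stage.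

Around the ring, the two bonds bound for double bonds carry a bond order of 1.32 for C8-C5 at the transition state and a bond order of 1.45 for C9-C7. The two bound for single bonds carry a bond order of 1.34 for C4-C9 and a bond order of 1.41 for C7-C5.

Next, the charge. The carbon that starts with the silicon has -0.36 e on C8 at the reactant end of the path, against -0.26 e on C8 at the transition state. The carbon that receives the silicon has -0.17 e on C4 at the reactant end of the path, against -0.25 e on C4 at the transition state.

Now the cost of the whole move. Unless the sentence names something else, read every energy as free energy (harmonic, 1 atm) at ωB97M-V/def2-TZVP on geometries from B3LYP-D3(BJ)/def2-SVP in the gas phase and every barrier as measured from the minimum at the reactant end of the path. The calculation gives a 12.4 kcal/mol barrier in free energy (harmonic, 1 atm) above the minimum at the reactant end of the path at ωB97M-V/def2-TZVP//B3LYP-D3(BJ)/def2-SVP in the gas phase. The step then ends with a reaction energy of -1.1 kcal/mol in free energy (harmonic, 1 atm) between the minima at the two ends of the path at ωB97M-V/def2-TZVP//B3LYP-D3(BJ)/def2-SVP in the gas phase.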